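`CS(=O)(=O)[N:6]=[N+:8]=[N-:5].COC(=O)O[CH:2]=[CH2:7]`

The ring in which the bonds change holds five atoms, N6, N8 and N5 of the azide with C2 and C7 of the alkene, and the reaction as drawn shows them: `CS(=O)(=O)[N:6]=[N+:8]=[N-:5].COC(=O)O[CH:2]=[CH2:7]>>COC(=O)O[C@H:2]1[N:6](S(C)(=O)=O)[N:8]=[N:5][CH2:7]1`. The step drawn here, read from left to right, is a 1,3-dipolar cycloaddition of an azide to an alkene. Two bonds form, N6-C2 and N5-C7. N6 carries the sulfonyl group, and C2 carries the oxygen of the carbonate. C2-C7 drops to a single bond, and N6-N8 drops to a single bond.

How high is the pass between these structures? And what would such a figure mean: which kind of energy is it, and from which zero is it counted? A sceptic asks for the terms before the figure. Here they are: unless something else is named, barriers are counted from the separated molecules and given in electronic energy, in the gas phase, at ωB97M-V/def2-TZVP//B3LYP-D3(BJ)/def2-SVP. On those terms the calculation gives a 16.7 kcal/mol barrier above the separated molecules, in electronic energy at ωB97M-V/def2-TZVP//B3LYP-D3(BJ)/def2-SVP in the gas phase.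

Is bare electronic energy enough? What has to be known next is the zero-point energy, and with it the count stands at an 18.2 kcal/mol barrier above the separated molecules, in electronic energy with zero-point energy at ωB97M-V/def2-TZVP//B3LYP-D3(BJ)/def2-SVP in the gas phase. At B3LYP-D3(BJ)/def2-SVP in the gas phase, electronic energy with zero-point energy in place of electronic energy raises the barrier, counted from the separated molecules, by 1.5 kcal/mol.

What about enthalpy? The enthalpy of activation is the enthalpy of the transition state minus the enthalpy of the starting point. For this step that makes a 17.3 kcal/mol barrier above the separated molecules, in enthalpy at ωB97M-V/def2-TZVP//B3LYP-D3(BJ)/def2-SVP in the gas phase. At B3LYP-D3(BJ)/def2-SVP in the gas phase, enthalpy in place of electronic energy moves the barrier, counted from the separated molecules, by 0.6 kcal/mol: the two values count as about the same.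

And free energy? The harmonic treatment brings a 32.9 kcal/mol barrier above the separated molecules, in free energy (harmonic, 1 atm) at ωB97M-V/def2-TZVP//B3LYP-D3(BJ)/def2-SVP in the gas phase. Does the handling of the low modes matter? Treated after Grimme, they bring a 32.9 kcal/mol barrier above the separated molecules, in free energy (low modes after Grimme, 1 atm) at ωB97M-V/def2-TZVP//B3LYP-D3(BJ)/def2-SVP in the gas phase. Does the standard state matter? Changing it as well brings a 31.0 kcal/mol barrier above the separated molecules, in free energy (low modes after Grimme, 1 M) at ωB97M-V/def2-TZVP//B3LYP-D3(BJ)/def2-SVP in the gas phase.

From where else can the count begin? The calculation then has a 24.6 kcal/mol barrier above the complex of the two partners, in electronic energy at ωB97M-V/def2-TZVP//B3LYP-D3(BJ)/def2-SVP in the gas phase. In free energy the same start yields a 26.9 kcal/mol barrier above the complex of the two partners, in free energy (low modes after Grimme, 1 M) at ωB97M-V/def2-TZVP//B3LYP-D3(BJ)/def2-SVP in the gas phase. How far apart do the two zeros lie at the geometry level? Counted from the complex of the two partners the barrier in electronic energy at B3LYP-D3(BJ)/def2-SVP in the gas phase is 12.3 kcal/mol higher than counted from the separated molecules. Keep basis-set superposition in mind: with a double-zeta basis, partners that sit close use each other's basis functions, so the complex and the saddle point both come out a few kcal/mol too low relative to the separated molecules.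

Where does the step lead? The path has a reaction energy that comes to -17.1 kcal/mol between the minima at the two ends of the path, in electronic energy at B3LYP-D3(BJ)/def2-SVP in the gas phase. The step has a reaction energy that comes to -22.5 kcal/mol between the minima at the two ends of the path, in electronic energy at ωB97M-V/def2-TZVP//B3LYP-D3(BJ)/def2-SVP in the gas phase.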